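`Fc1cccc([CH:6]=[CH2:9])c1.C[C:10](=[O:5])[O:4][OH:1]>>Fc1cccc([C@@H:6]2[CH2:9][O:1]2)c1.C[C:10]([OH:5])=[O:4]` Of the atoms in the peracid's peroxy and carbonyl groups, whose charge becomes more negative than any other on the way to the transition state? A styrene with a fluorine on the ring meets peracetic acid; the products are an aryl epoxide and acetic acid. C9-O1, C6-O1 and H1-O5 form, while O1-H1 and O1-O4 break. In the calculation where the path begins and where it ends, the molecules lie side by side in one complex.

Reactant end of the path, transition state, product end: in that order, the named atoms' IAO charges, at B3LYP-D3(BJ)/def2-SVP, in e: C9 -0.28, -0.17, -0.06; C6 -0.12, -0.07, 0.08; O1 -0.34, -0.36, -0.39; H1 0.35, 0.34, 0.34; O4 -0.16, -0.32, -0.48; C10 0.52, 0.52, 0.53; O5 -0.45, -0.51, -0.48. O4 is the peroxide oxygen bound to the acyl carbon C10, and on the way to the transition state O4 has become more negative by 0.16 e: the largest such shift among the named atoms. C9 is the terminal methylene carbon of the vinyl group, joined to the ring-bearing carbon C6, and among the named atoms C9 has become more positive by 0.11 e on the way to the transition state, more than any other. By the transition state about half of the shift in charge on the named atoms has taken place.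

The Wiberg bond orders (IAO basis, at B3LYP-D3(BJ)/def2-SVP) of the bonds that change, again at the reactant end of the path, the transition state and the product end: C9-O1 0.01, 0.40, 0.93; C6-O1 0.00, 0.20, 0.92; H1-O5 0.07, 0.14, 0.74; O1-H1 0.78, 0.72, 0.11; O1-O4 0.98, 0.52, 0.00; O4-C10 1.09, 1.31, 1.76; C9-C6 1.90, 1.47, 0.98; C10-O5 1.75, 1.59, 1.13. O1-O4 is the peroxide link between the hydroxyl oxygen and the acyl-bound oxygen, O1-H1 is the hydroxyl bond of the peracid, and among the bonds that form or break the one furthest along at the transition state is O1-O4, which breaks, at 47% of its change in bond order; the one least far along is O1-H1, which breaks, at 8%. Reactant end of the path, transition state, product end: in that order, the sum of the Wiberg orders of the changing bonds that end at one atom: O4 (O1-O4 and O4-C10): 2.07, 1.83, 1.76, the transition state's neither the lowest nor the highest of the three by as much as 0.10; C9 (C9-O1 and C9-C6): 1.91, 1.87, 1.91, all three within 0.10 of each other. For the passage of O1 from the peracid to the vinyl group the computed path has a barrier of 25.4 kcal/mol in electronic energy above the separated molecules at ωB97M-V/def2-TZVP//B3LYP-D3(BJ)/def2-SVP in the gas phase.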